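Every bond stays in place on both sides of this step, and the atoms keep their order.

`C1CC([CH2:1]/[C:4]([N:10]2[C@@H:7]([CH3:2])[CH2:9][CH2:6][CH2:5][C@H:8]2[CH3:3])=N\S(=O)(=O)c2cccnc2)CCC1`

No bond forms or breaks: this is a piperidine ring passing out of its chair.

I want one consistent set of shapes and energies. A neural network potential named OrbMol v2 supplied both energies and geometries.

Now I read the drawing. The moving ring runs C8-C5-C6-C9-C7-N10, and N10 is its only nitrogen. Methyl C2 hangs on C7. Methyl C3 hangs on C8. These ring carbons flank N10. Outside the ring, N10 is bonded to C4. C4 carries C1, which leads to a cyclohexyl ring. C4 is also double-bonded to a nitrogen bearing a sulfonyl group, and that group holds a pyridine ring.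

The drawing leaves things open. Where do the methyl groups stand at the start? In the chair, C3 on C8 is equatorial and C2 on C7 is equatorial. Which way does the ring fold? The two minima are a chair and a twist-boat. How deep does the pucker go? The total pucker of the ring goes from 0.59 Å in the chair to 0.63 Å in the transition structure and to 0.82 Å in the twist-boat. Does N10 stay flat or go pyramidal along the way? The sum of the three bond angles at N10 moves from about 350° through 345° at the saddle to about 355°. How far does the group on N10 turn about N10-C4? At the saddle point the twist about N10-C4 (zero when flat) comes to about 55°.

That settles the shapes. The potential imitates ωB97M-V with def2-TZVPD.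

Now the energies, and I fix my zero first. Gas-phase electronic energy is meant, measured from the first minimum.

The chair climbs over a barrier of 7.5 kcal/mol. One initial conformer lies behind the barrier.

The second minimum sits 2.0 kcal/mol above the first. The twist-boat sits behind a return barrier of 5.5 kcal/mol.

That ends my walk. The inverted chair lies beyond this step and was not calculated.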